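`C1CC1[N+:4](=[CH2:2])[O-:3].N#C/[CH:9]=[CH:1]/C#N`

The bonds to make are C2-C9 and O3-C1, and the reaction that calls for them is `C1CC1[N+:4](=[CH2:2])[O-:3].N#C/[CH:9]=[CH:1]/C#N>>N#C[C@H:9]1[CH2:2][N:4](C2CC2)[O:3][C@@H:1]1C#N`. The step drawn here, read from left to right, is a 1,3-dipolar cycloaddition of a nitrone to an alkene.

I start by reading the drawing the way I would read any scheme. In `[CH2:2]=[N+:4]([O-:3])C1CC1` the methylene carbon C2 is double-bonded to N4. N4 also carries the cyclopropyl group and a formal plus charge, and O3 on N4 carries the formal minus charge. In `N#C/[CH:9]=[CH:1]/C#N` C9 and C1 are joined by a double bond, and each of them bears one hydrogen and one cyano group. C2 has to bond to C9, and O3 has to bond to C1. As drawn, C2-N4 drops to a single bond, and C9-C1 drops to a single bond as well.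

Two molecules go in and one comes out: `N#C[C@H:9]1[CH2:2][N:4](C2CC2)[O:3][C@@H:1]1C#N`, with a ring of five atoms that runs N4, O3, C1, C9, C2. The cyclopropyl group stays on N4, the cyano groups stay on C9 and C1, and the formal charges on N4 and O3 are gone.

What I want from the calculation is a plain account of how this goes. For the numbers below, energies are given in electronic energy at B3LYP-D3(BJ)/def2-SVP in the gas phase and a barrier is counted from the complex of the two partners, unless something else is named. For the bonds, bond orders are Wiberg bond orders in the IAO basis and charges are IAO charges.

The atoms to watch are C2 and C9 on one side and O3 and C1 on the other. In the calculation, at 2% of the stretch of the path in which the bonds change, the electronic energy at B3LYP-D3(BJ)/def2-SVP in the gas phase is 3.0 kcal/mol above the complex of the two partners, with C2-C9 at 2.72 Å (bond order 0.08), O3-C1 at 2.47 Å (0.09).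

Where does the transition state lie? The transition state is reached at 52% of the stretch of the path in which the bonds change.

And how far have the two new bonds changed at that point? At the transition state the two forming bonds stand, on average, at 44% of their change in bond order; under 40% counts as early and over 60% as late, so it is central; the per cent of the stretch measures something else, the place on the way.

How high does the climb go? The calculation gives a barrier of 13.0 kcal/mol at B3LYP-D3(BJ)/def2-SVP in the gas phase, in electronic energy, above the complex of the two partners, beside a barrier of 15.6 kcal/mol at ωB97M-V/def2-TZVP//B3LYP-D3(BJ)/def2-SVP in the gas phase, in electronic energy, above the complex of the two partners.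

The path has a single stage.

The same two pairs of atoms, C2 with C9 and O3 with C1, are the ones to read again. At 100% of the stretch of the path in which the bonds change, the electronic energy at B3LYP-D3(BJ)/def2-SVP in the gas phase is 5.5 kcal/mol below the complex of the two partners, with C2-C9 at 1.59 Å (bond order 0.91), O3-C1 at 1.54 Å (0.87).

At 100% of that stretch the path is not yet at its end: the energy there lies 6.3 kcal/mol above the minimum at the product end of the path. For the step as drawn, the calculation finds a -11.8 kcal/mol reaction energy at B3LYP-D3(BJ)/def2-SVP in the gas phase, in electronic energy, between the minima at the two ends of the path.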